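I start at the reactant end, with the molecule as drawn: `c1ccc([C:9]2=[N:5][C@@H:2](c3ccco3)[CH2:3]2)cc1`. It is a four-membered ring of three carbons and one nitrogen. C9 is the ring carbon that carries the phenyl group, and a double bond joins it to N5. On its other side N5 is joined to C2, a ring carbon that bears one hydrogen and a furan ring, and that carbon is a stereocentre as drawn. C3 is the ring methylene, bonded to both C2 and C9, and it closes the ring.

With the atoms labelled, the change from ring to open chain is `c1ccc([C:9]2=[N:5][C@@H:2](c3ccco3)[CH2:3]2)cc1>>c1ccc([C:9](/[N:5]=[CH:2]/c2ccco2)=[CH2:3])cc1`. As drawn, from left to right, this step is a four-electron ring opening of a 1-azetine.

The product is a chain. C3 is a terminal methylene on C9, C9 still holds the phenyl group, N5 bridges C9 and C2, and C2 bears its hydrogen and the furan ring. Reading the two drawings side by side, C3-C2 breaks, and the ring is gone with it. C3-C9 rises to a double bond. N5-C2 rises to a double bond. C9-N5 drops to a single bond. The nitrogen has one double bond in both drawings, but its partner changes from C9 to C2.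

A word on the energies: unless something else is named, an energy here is an electronic energy at B3LYP-D3(BJ)/def2-SVP in the gas phase, and a barrier is counted from the minimum at the reactant end of the path. The bond orders are of Wiberg's kind, in the IAO basis.

Now look at the atoms C3 and C2. 1% into the stretch of the path in which the bonds change, the electronic energy at B3LYP-D3(BJ)/def2-SVP in the gas phase stands at 10.1 kcal/mol above the minimum at the reactant end of the path; C3-C2 is 1.71 Å long (bond order 0.91).

Where on the path does the transition state lie? The transition state lies at 38% of the stretch of the path in which the bonds change. And how far have the bond changes come there? Judged by how far the bond changes have come, the transition state is central. The path has a single stage. Where is C3-C2 half changed? C3-C2 is half changed at 40% of the stretch of the path in which the bonds change.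

How high is the climb to the transition state? The calculation gives a barrier in electronic energy above the minimum at the reactant end of the path at B3LYP-D3(BJ)/def2-SVP in the gas phase that comes to 25.9 kcal/mol. Beside it stands a barrier in electronic energy above the minimum at the reactant end of the path at ωB97M-V/def2-TZVP//B3LYP-D3(BJ)/def2-SVP in the gas phase that comes to 30.9 kcal/mol.

What does C3-C2 look like at the top? 38% into the stretch of the path in which the bonds change, the electronic energy at B3LYP-D3(BJ)/def2-SVP in the gas phase stands at 25.9 kcal/mol above the minimum at the reactant end of the path; C3-C2 is 2.10 Å long (bond order 0.55). At 38% of that stretch the path is not yet at its end: the energy there lies 34.5 kcal/mol above the minimum at the product end of the path. The step has a reaction energy in electronic energy between the minima at the two ends of the path at B3LYP-D3(BJ)/def2-SVP in the gas phase that comes to -8.6 kcal/mol.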